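The bonds to make and break can be read straight off the drawing: `c1ccc(C(c2ccccc2)[C@@H]2C[N:8]3CCC2CC3)cc1.[CH3:9][Br:1]>>c1ccc(C(c2ccccc2)[C@@H]2C[N@+:8]3([CH3:9])CC[C@H]2CC3)cc1.[Br-:1]`. N8-C9 forms and C9-Br1 breaks. The step is a halide displacement at carbon by a tertiary amine. In the substrate, N8 is a ring nitrogen bonded to three carbons, and the diphenylmethyl group sits on a ring carbon one methylene away from N8. In the product, N8 bears four carbons and a formal positive charge, C9 is the methyl carbon on that nitrogen, and bromide stands alone with a negative charge.

A chemist weighing up this step asks two plain things. What is the barrier? And when somebody quotes that barrier, which figure is meant? One saddle point can carry several figures, all of them correct.

Take one convention to begin with: gas-phase electronic energy is meant, measured from the separated molecules, unless said otherwise. OrbMol v2 (a neural network potential) yielded both geometries and energies. On that convention the step carries a barrier of 19.9 kcal/mol in electronic energy above the isolated molecules. The barrier is that of one starting conformer.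

What does that figure become in free energy? The free energy here treats the soft vibrations after Grimme: the entropy of each vibration lies between that of a harmonic oscillator and that of a free rotor, the softer the vibration the closer to the rotor, while zero-point energy and enthalpy stay harmonic. On the scale of free energy (Grimme's treatment of low modes, at 298 K and 1 atm), the barrier counted from the isolated molecules is 12.3 kcal/mol higher than in electronic energy. The saddle point now carries a barrier of 32.2 kcal/mol in free energy above the separated molecules.

Next comes the question of where the count begins. The reactants can be taken as two molecules apart, or as the substrate and the bromomethane held together as one unit. Back in electronic energy, the step then carries a barrier of 22.9 kcal/mol in electronic energy above the complex of the two partners. From the two partners' complex the electronic barrier is 3.0 kcal/mol higher than from the separated molecules. Turning once more to free energy, the step carries a barrier of 25.2 kcal/mol in free energy above the complex of both partners. The potential imitates ωB97M-V in def2-TZVPD.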